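`[CH:7]#[N+:4][CH2-:6].CC(C)(C)[C:9]#[C:8]C`

A tert-butyl group sits on C9 and a methyl group on C8 of the alkyne `CC(C)(C)[C:9]#[C:8]C`, and neither carbon of its triple bond carries hydrogen. The nitrile ylide `[CH:7]#[N+:4][CH2-:6]` has one hydrogen on C7 and two on C6; a triple bond joins C7 to N4, N4 carries a formal positive charge, and C6, bound to N4, carries a formal negative charge. The step is drawn as `[CH:7]#[N+:4][CH2-:6].CC(C)(C)[C:9]#[C:8]C>>CC(C)(C)[C:9]1=[C:8](C)[CH2:6][N:4]=[CH:7]1`. As drawn, from left to right, this step is a 1,3-dipolar cycloaddition of a nitrile ylide to an alkyne. Two bonds form: C7-C9 joins the ylide carbon with one hydrogen to the alkyne carbon bearing the tert-butyl group, and C6-C8 joins the methylene end of the ylide to the alkyne carbon bearing the methyl group. The product `C[C:8]1=[C:9](C(C)(C)C)[CH:7]=[N:4][CH2:6]1` contains a new five-membered ring of four carbons and one nitrogen, uncharged as drawn. In that ring C9 and C8 share a double bond, a double bond links N4 to C7, and C6 is a methylene group between N4 and C8. On geometries from B3LYP-D3(BJ)/def2-SVP throughout: electronic energies in the gas phase, with barriers from the complex of the two partners. At B3LYP-D3(BJ)/def2-SVP this step's barrier is 14.3 kcal/mol, at ωB97M-V/def2-TZVP 15.2 kcal/mol: a move by +0.9 kcal/mol. The 61 steps of its class computed alike show +1.2 kcal/mol in the median for that change, eight of ten between +0.5 kcal/mol and +1.9 kcal/mol: this step lies inside that span. Take the barrier at B3LYP-D3(BJ)/def2-SVP of a next step computed alike and add the median of its class; the barrier at ωB97M-V/def2-TZVP should lie within 0.7 kcal/mol of that: for eight of ten or more of the counted steps the allowance was enough. On this step itself the barrier at B3LYP-D3(BJ)/def2-SVP lies 0.9 kcal/mol from the one at ωB97M-V/def2-TZVP; the median added brings it to 15.5 kcal/mol, 0.3 kcal/mol away: within the allowance. This step belongs to the 61 steps counted.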